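Bonds to make and break, read off `O=C(C(F)(F)F)[C:2]([CH:8]=[CH2:7])=[N+:1]=[N-:3]>>O=C(C(F)(F)F)[C:2]1=[CH:8][CH2:7][N:3]=[N:1]1`: C7-N3 forms, and nothing breaks. As drawn, from left to right, this step is a 1,5-electrocyclisation of a vinyldiazo compound to a 3H-pyrazole. The molecule on the left is an open chain built around C2, which carries three things. One is the carbonyl carbon of a ketone whose other side is the trifluoromethyl group. The second is the vinyl group, with C8 bearing one hydrogen and C7 as the methylene end. The third is the diazo unit, with N1 bonded to C2 and N3 at the outer end. As drawn, N1 has the formal plus charge and N3 the formal minus charge. The two ends of this chain are C7 and N3, and these are the atoms that join. Along the carbon chain, C8-C2 rises to a double bond and C7-C8 drops to a single bond; at the diazo unit, C2-N1 also drops to a single bond. The product holds a new five-membered ring of C2, C8, C7, N3 and N1, and as drawn it has no formal charges: C7 is now a ring methylene bonded to N3, and N3 a neutral ring nitrogen. One level throughout, B3LYP-D3(BJ)/def2-SVP, gas phase, geometries and harmonic frequencies included; in this class one molecule passes through the saddle point; each barrier is taken from the reactant at its lowest located minimum. At absolute zero the vibrations still hold energy, the zero-point energy; its change up to the saddle point corrects the electronic barrier. The electronic barrier of this step, 29.1 kcal/mol, becomes 28.2 kcal/mol with zero-point energy: the correction amounts to -0.9 kcal/mol. Over 74 counted steps of the class: a median correction of -1.0 kcal/mol, -1.2 kcal/mol to -0.8 kcal/mol for four in five; this step's correction lies inside that range. The rule to carry over: electronic barrier less 1.0 kcal/mol gives the barrier with zero-point energy, within 0.2 kcal/mol for at least four in five counted steps. Tried on this step: 29.1 kcal/mol with 1.0 kcal/mol taken off comes to 28.1 kcal/mol; the calculation gives 28.2 kcal/mol: 0.1 kcal/mol off, inside the margin.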